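What has to change in `O=C1O[CH2:4][CH2:6][O:5]1` to reach `O=C(O[CH3:4])[O+:5]=[CH-:6]`? Three bonds as drawn: C6-C4 breaks, C6-H6 breaks, and C4-H6 forms. H6 moves from one ring carbon to its neighbour while the ring of the reactant opens, and the three reacting atoms form a ring of three at the saddle point. C6 keeps O5 as its neighbour and is drawn with a formal negative charge beside a positive O5; C4 ends as the methyl group on the other ring oxygen.

What would one expect without any number? The forecaster read the step as the reverse of a carbene insertion, with the migrating hydrogen bridging both carbons. A strong carbon-carbon bond is given up for a carbene-like centre that only the lone pair of O5 can support, so the forecaster expected a very large barrier. The hydrogen should already be substantially bound to C4, and its old bond to C6 considerably stretched. The forecaster also reasoned that the bond at C6 must loosen for C4 to be able to bind the hydrogen, and that the ring opening should push C6 toward its carbene character, so C6-H6 should have changed further than C4-H6.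

Where are the atoms, then? The geometry comes from B3LYP-D3(BJ)/def2-SVP in the gas phase, and it shows C4-H6 at 1.25 Å and C6-H6 at 1.37 Å and C6-C4 at 2.28 Å at the transition state. On the new bond, the forecast of 1.30 Å for C4-H6 came out 0.05 Å too long, which counts as a hit. On the old one, the forecast of 1.38 Å for C6-H6 came out 0.01 Å too long, which counts as a hit.

Do lengths tell how far each bond has come? Bond orders speak to that directly: C4-H6 has come 57% of the way from its reactant to its product Wiberg bond order, and C6-H6 has come 58% of the way from its reactant to its product Wiberg bond order. On the comparison, the blind forecast that C6-H6 would be further along than C4-H6 at the transition state stays open: the calculation does not settle it. For the ring bond, C6-C4 has come 64% of the way from its reactant to its product Wiberg bond order at the transition state. What of O5 next to C6? This level gives a Wiberg bond order (IAO basis) of 1.17 for O5-C6.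

Where between the two ends does the saddle point lie? By these measures the transition state is central.

What does the climb cost? The calculation gives a barrier of 94.7 kcal/mol in electronic energy above the minimum at the reactant end of the path, and the step ends at a reaction energy of 78.6 kcal/mol in electronic energy. On the height, the forecast of 84.0 kcal/mol for the barrier in electronic energy came out 10.7 kcal/mol too low.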